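`COc1ccc(-[n:3]2[n:1][cH:8][n:4][n:6]2)cc1>>COc1ccc([N-:3][N+:1]#[CH:8])cc1.[N:4]#[N:6]`

`c1cncc(-[n:3]2[n:1][cH:8][n:4][n:6]2)c1>>c1cncc([N-:3][N+:1]#[CH:8])c1.[N:4]#[N:6]`

Read from left to right, both reactions drawn here are of one class: each is a loss of dinitrogen from a 2-substituted tetrazole to a nitrile imine.

Both reactions start from the same five-membered ring of four nitrogens and one carbon, which runs N3, N1, C8, N4, N6 and back to N3; C8 carries the one hydrogen of this ring. In both, two ring bonds break, C8-N4 and N3-N6, and no bond between two new partners forms as drawn. The ring opens at these two places, and the pair N4 and N6 leaves as dinitrogen, drawn with a triple bond N6-N4. The chain N3, N1, C8 stays behind as the nitrile imine, with C8-N1 drawn as a triple bond, a formal positive charge on N1, a formal negative charge on N3 and the hydrogen still on C8. The one group that differs is the aryl ring on N3, so it sits directly on a reacting atom, the one that gives up its bond to N6, and none of its own bonds changes. In the 4-methoxyphenyl member it is a benzene ring bonded to N3 through one carbon, with a methoxy group para to that carbon. In the 3-pyridyl member it is a pyridine ring bonded to N3 through a ring carbon, with one carbon atom between that carbon and the ring nitrogen.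

All barriers here come from one level, B3LYP-D3(BJ)/def2-SVP, in the gas phase; both kinds of energy rest on the geometries computed at B3LYP-D3(BJ)/def2-SVP, and the harmonic frequencies are computed there too; no lower barrier is named where the two lie within 1.0 kcal/mol; the two barriers have one kind of zero: the reactant at its lowest located minimum; for the free energies every molecule counts as an ideal gas at 1 atm and 298.15 K.

In electronic energy the calculation gives 41.2 kcal/mol for the 4-methoxyphenyl member and 39.2 kcal/mol for the 3-pyridyl member: the 3-pyridyl member has the lower one, by 2.0 kcal/mol.

In free energy, the 4-methoxyphenyl member has a barrier of 36.2 kcal/mol and the 3-pyridyl member one of 34.2 kcal/mol: the 3-pyridyl member has the lower one, by 2.0 kcal/mol.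

With the change of the kind of energy the 4-methoxyphenyl member's barrier moves by -5.0 kcal/mol and the 3-pyridyl member's by -5.0 kcal/mol; the gap, the 3-pyridyl member's barrier less the 4-methoxyphenyl member's, stays at -2.0 kcal/mol: no move, to the tenth.

Over 46 counted pairs, made of 46 reactions of this class, a gap moves by 0.2 kcal/mol in the median where a barrier moves by 4.7 kcal/mol (sizes alone), and by 0.6 kcal/mol or less in eight pairs of ten; 30 of the pairs have a gap that is called in electronic energy: in free energy the order is kept in 25 of these, turned round in none and too close to call in 5; this pair is one of those counted.

When a further pair of the class is taken up, the gap in electronic energy stands for the gap in free energy, give or take 0.6 kcal/mol in eight cases of ten; the barriers themselves move at least twice as far: 4.7 kcal/mol in the median against 0.2 kcal/mol; the 0.6 kcal/mol comes from the spread of the gaps' moves and holds nothing of the error of the harmonic treatment.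

The gap of this pair moves by 0.0 kcal/mol, which lies within the 0.6 kcal/mol of eight in ten; the pair's order holds: the 3-pyridyl member has the lower barrier in electronic energy and in free energy.

How often such an estimate holds was counted on some computed cases of the class; for further cases it may hold less often.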